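`O=[C:1]1[CH:6]=[C:7](c2ccccc2)[C@H:9]1C1OCCO1`

What does swapping the group on C9, from 1,3-dioxolan-2-yl to 4-pyridyl, do to this ring opening? I write down the 1,3-dioxolan-2-yl member: `O=[C:1]1[CH:6]=[C:7](c2ccccc2)[C@H:9]1C1OCCO1>>O=[C:1]=[CH:6]/[C:7](c1ccccc1)=[CH:9]/C1OCCO1`. Now the 4-pyridyl member: `O=[C:1]1[CH:6]=[C:7](c2ccccc2)[C@H:9]1c1ccncc1>>O=[C:1]=[CH:6]/[C:7](c1ccccc1)=[CH:9]/c1ccncc1`.

The reactant is a ketone with a four-membered ring, and it carries a phenyl group. I read off the bonds one at a time. C1-C9 breaks. C1-C6 rises to a double bond. C7-C9 rises to a double bond. C6-C7 drops to a single bond. The ring is gone, and C1 now carries two double bonds.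

Now the change itself. The 1,3-dioxolan-2-yl group is a saturated five-membered ring with two oxygens. Its carbon between the oxygens is the one bonded to C9. The 4-pyridyl group is a six-membered ring with one nitrogen. Its carbon opposite the nitrogen is the one bonded to C9. C9 loses its bond to C1. The change therefore sits directly on a reacting atom. The phenyl group stays on C7 in both members.

That leaves me three questions. What happens to the barrier? What do the two transition states look like? Where does each step end? I take them in that order.

I fix the convention for the energies: barriers are counted from the minimum at the reactant end of the path; unless something else is named they are given in electronic energy, in the gas phase, at ωB97M-V/def2-TZVP//B3LYP-D3(BJ)/def2-SVP. Now the barrier itself: going from the 1,3-dioxolan-2-yl member to the 4-pyridyl member lowers the barrier in electronic energy above the minimum at the reactant end of the path at ωB97M-V/def2-TZVP//B3LYP-D3(BJ)/def2-SVP in the gas phase by 4.4 kcal/mol, from 28.6 kcal/mol to 24.2 kcal/mol.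

Next, the transition states. The bond to ask about is C1-C9, the breaking bond, with the changed group at one end. How long is it at the saddle point, and how far has it come? The bond orders are of Wiberg's kind, in the IAO basis, at B3LYP-D3(BJ)/def2-SVP. Setting the two members side by side, the two members are about the same in the C1-C9 distance and the share of its change in bond order that C1-C9 has made, all at the transition state.

Where does each saddle point stand along its path? The transition state is central in both members.

Now the end of the step. Where does the open chain lie against the ring? The reaction energy in electronic energy between the minima at the two ends of the path at ωB97M-V/def2-TZVP//B3LYP-D3(BJ)/def2-SVP in the gas phase for the 4-pyridyl member, 2.5 kcal/mol, is lower than that for the 1,3-dioxolan-2-yl member, 6.6 kcal/mol.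

I close with the barriers from the method that built the geometries. Here the calculation has a 26.6 kcal/mol barrier in electronic energy above the minimum at the reactant end of the path at B3LYP-D3(BJ)/def2-SVP in the gas phase for the 1,3-dioxolan-2-yl member. Beside it stands a 19.8 kcal/mol barrier in electronic energy above the minimum at the reactant end of the path at B3LYP-D3(BJ)/def2-SVP in the gas phase for the 4-pyridyl member.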